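I start with the bonds. In `C[Se:8]c1cc(F)cc(F)c1.C[C:2](=[O:5])[O:7][OH:4]>>C[Se@@:8](c1cc(F)cc(F)c1)=[O:4].C[C:2]([OH:5])=[O:7]` two bonds have to form, Se8-O4 and H4-O5. Two bonds have to break, O4-H4 and O4-O7. As drawn, from left to right, this step is an oxidation of a selenide to the selenoxide by a peracid.

I read the drawing atom by atom. Se8 carries a methyl group and a benzene ring with two fluorines. Se8 starts with those two carbon neighbours and keeps both. On the left Se8 has no oxygen, and on the right it has O4. In the peracid, O4 is bonded to H4 and to O7. C2 carries a methyl group, O5 and O7, and it keeps all three. On the left O5 is the carbonyl oxygen, double bonded to C2. On the right O5 bears the former H4, so C2-O5 drops to a single bond and O7-C2 rises to a double bond. That makes one oxygen atom passed to Se8 and one hydrogen passed from O4 to O5. I commit to that map and go on.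

Now I fix my terms. What follows is electronic energy at B3LYP-D3(BJ)/def2-SVP in the gas phase wherever nothing else is named, with each barrier counted from the complex of the two partners. By bond order is meant the Wiberg bond order in the IAO basis.

I look at Se8 and O4 here, and at H4 and O5. Once 3% of the stretch of the path in which the bonds change lies behind, the electronic energy at B3LYP-D3(BJ)/def2-SVP in the gas phase has come to 9.4 kcal/mol above the complex of the two partners; Se8-O4 measures 2.63 Å (bond order 0.09), H4-O5 measures 1.80 Å (0.09), O4-H4 measures 0.99 Å (0.75), O4-O7 measures 1.47 Å (0.90).

Where does the transition state lie? The transition state comes at 40% of the stretch of the path in which the bonds change. How high is it? The calculation gives a barrier of 14.3 kcal/mol above the complex of the two partners, in electronic energy at B3LYP-D3(BJ)/def2-SVP in the gas phase. Next to that I set a barrier of 22.4 kcal/mol above the complex of the two partners, in electronic energy at ωB97M-V/def2-TZVP//B3LYP-D3(BJ)/def2-SVP in the gas phase. Is that point early or late? Early or late is judged here by the bond orders: on average the four forming and breaking bonds have come 25% of their way at the transition state (early under 40%, late over 60%), which makes it early; the place on the way, in per cent of the stretch, is a second measure. Which has come further there, O4-O7 or O4-H4? O4-O7 is further along than O4-H4 at the transition state. And Se8-O4 beside O4-H4? At the transition state, Se8-O4 is further along than O4-H4.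

Do the bonds change together or one after the other? Along the path O4-O7 changes before O4-H4. And H4-O5 beside O4-H4? Along the path H4-O5 and O4-H4 change together. Where on the stretch does O4-H4 reach the midpoint of its change? O4-H4 has made half of its change by 90% of the stretch of the path in which the bonds change. Along the path the bonds change in one stage.

Now I look at O4-O7 and O4-H4 once more, with Se8-O4 beside them. Once 51% of the stretch of the path in which the bonds change lies behind, the electronic energy at B3LYP-D3(BJ)/def2-SVP in the gas phase has come to 13.7 kcal/mol above the complex of the two partners; Se8-O4 measures 2.16 Å (bond order 0.54), H4-O5 measures 1.66 Å (0.15), O4-H4 measures 1.01 Å (0.71), O4-O7 measures 1.92 Å (0.42).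

In the calculation, the path goes on beyond the point at 51% of that stretch: the energy there is still 47.2 kcal/mol above the minimum at the product end of the path. For the step as a whole, I arrive at a reaction energy between the minima at the two ends of the path, in electronic energy at B3LYP-D3(BJ)/def2-SVP in the gas phase that comes to -33.5 kcal/mol.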